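`COc1ccc([C-:1]([CH:2]=[CH2:9])[N+:6]#[C:8]C)cc1>>COc1ccc([C:1]2=[CH:2][CH2:9][C:8](C)=[N:6]2)cc1`

`CO[C-:1]([CH:2]=[CH2:9])[N+:6]#[C:8]C>>CO[C:1]1=[CH:2][CH2:9][C:8](C)=[N:6]1`

Each of the two reactions drawn here, read from left to right, is a 1,5-electrocyclisation of a C-vinyl nitrile ylide.

One swap separates the two structures, and it is on C1: the 4-methoxyphenyl member carries a benzene ring there, bonded through a ring carbon, with a methoxy group para to that link; the methoxy member carries the methoxy group directly, its oxygen bonded to C1. The rest of the drawing is shared. Each reactant is an open chain: a terminal methylene C9 double-bonded to C2, C2 bonded to C1, C1 bonded to N6, N6 triply bonded to C8, and C8 bearing a methyl group. Formal charges: minus on C1, plus on N6. Reading the bonds for both members at once: C8-C9 forms and closes the ring, and no bond breaks. C2-C9 drops to a single bond and C1-C2 rises to a double bond. N6 and C8 are drawn triply bonded in the reactant and doubly bonded in the product. The changed group sits on C1, an end of C1-C2; C1 is two bonds from C9 through C2, two bonds from C8 through N6, and is an end of neither side of C8-C9. Each product is a neutral five-membered ring holding one nitrogen. Round the ring run C1, C2, C9, C8 and N6, with C9 now a methylene and the methyl group on C8.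

The numbers compared are barriers at B3LYP-D3(BJ)/def2-SVP in the gas phase; the geometries come from B3LYP-D3(BJ)/def2-SVP for both kinds of energy, the harmonic frequencies from the same level; for either member a barrier is the height above the reactant at its lowest located minimum; at 1.0 kcal/mol or less a gap counts as too close to call; for the free energies every molecule counts as an ideal gas at 1 atm and 298.15 K.

The 4-methoxyphenyl member's barrier stands at 11.3 kcal/mol and the methoxy member's at 10.1 kcal/mol in electronic energy: the two lie 1.2 kcal/mol apart, and the methoxy member has the lower barrier.

For the 4-methoxyphenyl member the barrier in free energy is 12.0 kcal/mol, for the methoxy member it is 11.1 kcal/mol: 0.9 kcal/mol apart, and so too close to call.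

The barriers move by +0.7 kcal/mol for the 4-methoxyphenyl member and by +1.0 kcal/mol for the methoxy member between electronic energy and free energy; the gap between the two, counted as the methoxy member's barrier less the 4-methoxyphenyl member's, changes from -1.2 kcal/mol to -0.9 kcal/mol, by 0.3 kcal/mol.

Taking the counted pairs of the class together, 112 pairs of 98 reactions, a gap moves by 0.4 kcal/mol in the median where a barrier moves by 0.8 kcal/mol (sizes alone), and by 1.1 kcal/mol or less in eight pairs of ten; where the gap is called in electronic energy, in 57 pairs, the order holds in free energy in 43, turns in 1 and is too close to call in 13; this pair is one of those counted.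

If a further pair of this class is in question, the gap in free energy is usually found within 1.1 kcal/mol of the gap in electronic energy; the barriers themselves move at least twice as far: 0.8 kcal/mol in the median against 0.4 kcal/mol; how true the harmonic treatment is lies outside these numbers.

This pair's gap moves by 0.3 kcal/mol, within the 1.1 kcal/mol that eight of ten keep; the order of the two is called in electronic energy and too close to call in free energy.

How often such an estimate holds was counted on some computed cases of the class; for further cases it may hold less often.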